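What could the forecaster see, and what was hidden? It had the reactant `C[O:8][CH2:1][CH:5](C)[N:4](C)N`, the product `C[O:8][CH:5](C)[CH2:1][N:4](C)N`, the list of bonds that change and the method. It saw nothing that the calculation produced.

What do the drawn structures say? In the reactant the methoxy oxygen O8 is bonded to C1, and the hydrazine nitrogen N4 is bonded to C5, the carbon that bears a methyl group. In the product the two heteroatoms have changed places. C1-N4 forms and C5-O8 forms, while C1-O8 breaks and C5-N4 breaks. The four reacting atoms make a ring of four at the transition state.

How high did the forecaster put the barrier? The forecaster reasoned that two single bonds from carbon to a heteroatom would have to stretch in one motion. It thought that the lone pairs on oxygen and nitrogen would help by binding the second carbon. The forecaster argued that the methyl group on C5 and the hydrazine group should ease the loosening at that carbon. Even with this help, the cost was expected to be that of a demanding exchange.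

Where did it put the transition state? The forecaster judged that the two sides should be close in energy, and it concluded that the transition state would therefore be central.

What did it expect of the two bonds to oxygen? Both were expected to be stretched. The forecaster thought that C1-O8 would be the shorter of the two, because the secondary carbon should tolerate a loosened bond better.

What geometry does the calculation give? The saddle point shows 1.62 Å for C1-N4 and 2.34 Å for C5-O8 and 2.28 Å for C1-O8 and 1.68 Å for C5-N4 at the transition state. On the two distances to oxygen: C5-O8 at the transition state, 2.34 Å, is longer than C1-O8, 2.28 Å.

How far has each bond changed there? A word on the quantities: the charges are IAO charges and the bond orders are of Wiberg's kind, in the IAO basis, at B3LYP-D3(BJ)/def2-SVP on the data set's geometries. For the forming bonds, C1-N4 has made 71% of its change in bond order at the transition state, and C5-O8 has made 12% of its change in bond order. For the breaking bonds, C1-O8 has made 87% of its change in bond order, and C5-N4 has made 34% of its change in bond order. Over all four, on average the four forming and breaking bonds stand at 51% of their change in bond order. The calculation also gives a synchronicity of 0.64 at the transition state. The oxygen carries -0.75 e on O8 at the transition state.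

How are the energies counted? By this convention: barriers are counted from the reactant as the data set optimised it on its own; unless something else is named they are given in electronic energy, in the gas phase, at B3LYP-D3/TZVP. The RGD1 data set reports no path followed from this saddle point at a DFT level; it assigned the saddle point to this reaction with a trained classifier; the energies, at B3LYP-D3/TZVP, are the set's own, and the bond orders and charges are ours, at B3LYP-D3(BJ)/def2-SVP on the set's geometries.

How high is the barrier? The calculation gives a barrier in electronic energy at B3LYP-D3/TZVP in the gas phase (above the reactant as the data set optimised it on its own) that comes to 78.7 kcal/mol.

How do the two sides compare? The calculation gives a reaction energy of -1.2 kcal/mol in electronic energy at B3LYP-D3/TZVP in the gas phase (between the molecules of the two sides, each as the data set optimised it on its own). For the way back it gives a 79.9 kcal/mol reverse barrier in electronic energy at B3LYP-D3/TZVP in the gas phase (above the product as the data set optimised it on its own).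

What became of each item? On the barrier: the blind forecast of 62.0 kcal/mol for the barrier in electronic energy at B3LYP-D3/TZVP in the gas phase (above the reactant as the data set optimised it on its own) was 16.7 kcal/mol too low. On the position of the saddle point: the blind forecast that the transition state would be central holds: the saddle point is central. On the forming bond to oxygen: the blind forecast of 2.05 Å for C5-O8 at the transition state was 0.29 Å too short. On the breaking bond to oxygen: the forecast of 1.95 Å for C1-O8 was 0.33 Å too short.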